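A: Look at what sits on the reacting atoms in `N[N:9]([C:8](=O)O)/[C:3](N)=[CH:4]\N`. N9 bears an amino group, the carboxyl carbon C8 and the alkene carbon C3. C3 has an amino group of its own and is double-bonded to C4. C4 carries a hydrogen and a further amino group.

B: And in the product, `N/[N:9]=[C:3](/N)[C@H:4](N)[C:8](=O)O`?

A: There the acid group stands on C4, which has four different neighbours and is a stereocentre. N9 is double-bonded to C3 and keeps its amino group.

B: So what has to change between the two drawings?

A: C8-N9 breaks and C4-C8 forms. C4-C3 drops to a single bond, and C3-N9 rises to a double bond. The reacting atoms N9, C3, C4 and C8 make a ring of four atoms at the transition state.

B: What would one expect from the drawings alone?

A: The forecaster reasoned that C4 would attack C8 with the electron density lent to it by the amino groups on the alkene. It thought that the lone pair on N9 would push toward C3 and so help the bond to C8 loosen. The forecaster argued that the new double bond to nitrogen should make up for what the carbamate unit gives away. It expected cleavage to be the further advanced of the two changes, with the breaking bond stretched strongly and the forming bond longer than it.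

B: And the height of the barrier?

A: The forecaster judged that a four-membered arrangement would be costly, although it thought that the carbonyl group could ease the cost somewhat. A high barrier was expected.

B: Then the geometry. How long are the two bonds at the saddle point?

A: The calculation gives C8-N9 at 1.49 Å and C4-C8 at 2.17 Å at the transition state.

B: How does the breaking bond compare with the forecast?

A: On the breaking bond: the forecast of 1.95 Å for C8-N9 was 0.46 Å too long. On the forming bond: the forecast of 2.15 Å for C4-C8 was 0.02 Å too short, which counts as a hit.

B: Lengths are one view. What do the bond orders say, and which kind are they?

A: To fix the terms, bond orders are Wiberg bond orders in the IAO basis and charges are IAO charges, at B3LYP-D3(BJ)/def2-SVP on the data set's geometries. The calculation gives C8-N9 with a bond order of 0.84 at the transition state and C4-C8 with a bond order of 0.36.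

B: As shares of each bond's whole change?

A: On how far each has come: C8-N9 stands at 25% of its change in bond order, and C4-C8 stands at 38% of its change in bond order.

B: Which of the two is further along, then?

A: On the two changing bonds: the blind forecast that C8-N9 would be further along than C4-C8 at the transition state is one that the numbers lean against: they put C4-C8 ahead, though not by enough on every measure for a firm call.

B: What about the two bonds of the backbone?

A: The calculation gives C4-C3 with a bond order of 1.13 at the transition state and C3-N9 with a bond order of 1.28.

B: Where does the charge sit in the four-membered ring?

A: The calculation gives C8 with a charge of 0.52 e, C4 with a charge of -0.27 e and N9 with a charge of -0.10 e.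

B: Which side does the saddle point look like?

A: On average, the two forming and breaking bonds have made 31% of their change in bond order on average. On its position: the saddle point is early.

B: Now the energies. Under what convention?

A: For everything that comes next, the level is B3LYP-D3/TZVP in the gas phase and the energies are given in electronic energy, unless something else is named; a barrier is counted from the reactant as the data set optimised it on its own. The energies are the RGD1 data set's own, at B3LYP-D3/TZVP; the set assigned the saddle point to this reaction with a trained classifier and reports no path followed from it at a DFT level; bond orders and charges are ours, at B3LYP-D3(BJ)/def2-SVP on the data set's geometries. The data set lists this step in the opposite direction: the side told here as the reactant is the one that it lists as the product, and the barrier told here is counted from the data set's own energies of the saddle point and of that side.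

B: How high is the barrier?

A: The calculation gives a barrier in electronic energy at B3LYP-D3/TZVP in the gas phase (above the reactant as the data set optimised it on its own) that comes to 44.3 kcal/mol.

B: And the forecast of it?

A: On the barrier: the blind forecast of 42.0 kcal/mol for the barrier in electronic energy at B3LYP-D3/TZVP in the gas phase (above the reactant as the data set optimised it on its own) was 2.3 kcal/mol too low.

B: How do the two sides compare?

A: The calculation gives a reaction energy in electronic energy at B3LYP-D3/TZVP in the gas phase (between the molecules of the two sides, each as the data set optimised it on its own) that comes to -9.9 kcal/mol.

B: And the way back?

A: For the reverse reaction the calculation gives a reverse barrier of 54.2 kcal/mol in electronic energy at B3LYP-D3/TZVP in the gas phase (above the product as the data set optimised it on its own).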